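What could be seen before any number existed, and what could not? The forecaster had the drawn structures, the list of bonds that change, and the question. It had no geometry and no energy. The reactant is `CC1OC1NCCO`, with labels `CC1O[CH:8]1[NH:1][CH2:6][CH2:7]O`. C8 is a carbon of the three-membered oxygen ring, and it carries both H8 and the nitrogen N1. From N1 the chain runs to C6 and on to C7, and C7 bears the hydroxyl group. In the step, C8-H8 breaks, C7-H8 forms, and C7-C6 breaks. The molecule falls into two pieces: `[CH3:7]O`, built from C7 with its hydroxyl group and the arriving the former H8, and `[CH2:6]=[NH+:1][C-:8]1O[C@@H]1C`, drawn with a negative formal charge on C8 and a positive one on N1.

How did the forecaster get from this to a barrier? The forecaster reasoned that H8, C8, N1, C6 and C7 form a tight cyclic array for a hydrogen handed across. It expected the angle at the moving hydrogen to be poor. The forecaster thought that the electrons of C8-H8 would stay on C8 with only the neighbouring positive nitrogen unit to support them. It expected the hydroxyl group on C7 to help very slightly and the methyl group to do nothing. From all this the forecaster concluded that the barrier should be very high.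

And the look of the saddle point? The forecaster judged that the charge-separated product would lie very high above the reactant in energy. It reasoned that the transition state should therefore look like that product, with the hydrogen gone over to C7 for the greater part. The forming bond to hydrogen was expected to be already fairly short, and the breaking one was expected to be stretched a little beyond it.

What has to be known next is where the hydrogen really stands. Take its departure point. The optimised reactant has a C8-H8 distance of 1.10 Å at the reactant end of the path, and the saddle point has a C8-H8 distance of 1.33 Å at the transition state. The forecast of 1.45 Å for C8-H8 came out 0.12 Å too long, which counts as a hit. Now the arrival side. The computed structure shows a C7-H8 distance of 1.47 Å, against a C7-H8 distance of 1.11 Å at the product end of the path. On that contact, the blind forecast of 1.40 Å for C7-H8 at the transition state came out 0.07 Å too short, which counts as a hit. Side by side, C8-H8 at the transition state, 1.33 Å, is shorter than C7-H8, 1.47 Å. The forecaster's guess that the breaking bond would be the longer of the two does not hold.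

What of the carbon-carbon bond that lets the small fragment go? It starts from a C7-C6 distance of 1.53 Å at the reactant end of the path and stands at a C7-C6 distance of 2.67 Å at the transition state.

Lengths alone do not say how much bonding is left, and a measure has to be fixed for that: by bond order is meant the Wiberg bond order in the IAO basis, by charge the IAO charge, at B3LYP-D3(BJ)/def2-SVP. With it, the calculation finds a bond order of 0.52 for C8-H8 at the transition state and a bond order of 0.42 for C7-H8. For the carbon-carbon bond, the bond order of C7-C6 at the transition state, 0.32, is smaller than that of C8-H8, 0.52. The bond from nitrogen to C6 shows a bond order of 1.37 for C6-N1 at the transition state. How far has each bond travelled? C8-H8 stands at 44% of its change in bond order, and C7-H8 stands at 44% of its change in bond order. By the same count, C7-C6 stands at 68% of its change in bond order, and C7-C6 is further along than C8-H8 at the transition state. Over the set, the three forming and breaking bonds have made 52% of their change in bond order on average at the transition state. Regarding the position of the saddle point, the blind forecast that the transition state would be late does not hold: the transition state is central. As to the course of the path, the path has a single stage.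

Does charge pile up on the atoms involved? The reactant has C7 with a charge of -0.04 e at the reactant end of the path, and the saddle point has C7 with a charge of -0.23 e at the transition state. For the ring carbon the pair is C8 with a charge of 0.14 e at the reactant end of the path and C8 with a charge of 0.11 e at the transition state.

Only the energies remain, and they need a convention: energies are given in electronic energy at ωB97M-V/def2-TZVP//B3LYP-D3(BJ)/def2-SVP in the gas phase, unless something else is named, and a barrier is counted from the minimum at the reactant end of the path. Between the two ends, the computed path has a 63.3 kcal/mol reaction energy in electronic energy between the minima at the two ends of the path at ωB97M-V/def2-TZVP//B3LYP-D3(BJ)/def2-SVP in the gas phase. The climb to the saddle point comes out as a barrier of 92.8 kcal/mol in electronic energy above the minimum at the reactant end of the path at ωB97M-V/def2-TZVP//B3LYP-D3(BJ)/def2-SVP in the gas phase. The blind forecast of 75.0 kcal/mol for the barrier in electronic energy above the minimum at the reactant end of the path at ωB97M-V/def2-TZVP//B3LYP-D3(BJ)/def2-SVP in the gas phase came out 17.8 kcal/mol too low.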